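`C[O:1][C@@:6]1(CC2CC2)[N:4]=[N:5]1`

Start with the carbon labelled C6 and ask what it carries. Here is the reaction as drawn: `C[O:1][C@@:6]1(CC2CC2)[N:4]=[N:5]1>>C[O:1][C:6]CC1CC1.[N:4]#[N:5]`. The step drawn here, read from left to right, is a loss of dinitrogen from a diazirine to a carbene.

What sits on C6? Four bonds leave this carbon. One goes to O1, the oxygen of a methoxy group. One goes to a methylene carbon, and that methylene carries a cyclopropyl ring, a ring of three carbons that stands one atom away from C6. The other two go to N4 and N5. These two nitrogens are joined to each other by a double bond, and with C6 they close a ring of three atoms, the diazirine ring of the reactant. No atom in the reactant or in either product carries a formal charge as drawn.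

Which bonds change, then? C6-N4 breaks, and C6-N5 breaks. Both are bonds of the diazirine ring, and both start from the same carbon. How many bonds form between atoms that were apart? None: this step only takes a molecule into two pieces, and the cyclopropyl ring stands in the product as it stands in the reactant.

What becomes of the nitrogens? They leave as one molecule, dinitrogen, and N4-N5, drawn as a double bond in the ring, is drawn there as a triple bond. And what remains at C6? This carbon now bears two neighbours, O1 and the methylene carbon, and that is the carbene of the product.

Both barriers are electronic energies in the gas phase, counted from the reactant at its lowest located minimum, on geometries from B3LYP-D3(BJ)/def2-SVP. At B3LYP-D3(BJ)/def2-SVP this step's barrier is 28.2 kcal/mol, at B3LYP-D3(BJ)/def2-TZVP 24.3 kcal/mol: a move by -3.9 kcal/mol. Eight of ten of the 56 steps of its class computed alike show a move between -5.3 kcal/mol and -3.3 kcal/mol, with a median of -4.4 kcal/mol: this step lies inside that span. A next step of this class computed alike: its barrier at B3LYP-D3(BJ)/def2-SVP plus the class's median, give or take 1.1 kcal/mol, is what to expect at B3LYP-D3(BJ)/def2-TZVP: it held in eight of ten or more of these steps. For this step too the sum came within the allowance: 23.8 kcal/mol, 0.5 kcal/mol from its barrier at B3LYP-D3(BJ)/def2-TZVP; without the median added the miss is 3.9 kcal/mol; this step is itself among the 56 steps counted.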